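Which bonds have to be made here, and which have to go? You can read that off the atom labels of the reaction: `C/[N+:7]([O-:3])=[CH:6]/C1CC1.C[C:4]#[C:2]Br>>C[N:7]1[O:3][C:2](Br)=[C:4](C)[C@H:6]1C1CC1`. The step drawn here, read from left to right, is a 1,3-dipolar cycloaddition of a nitrone to an alkyne.

C6-C4 is a new bond, and O3-C2 is a new bond. What is lost? C6-N7 drops to a single bond, C4-C2 drops to a double bond, and no atom leaves either molecule. Now look at the left side, where you have two molecules. One is the nitrone: N7 carries a formal positive charge and a methyl group, O3 is bonded to N7 and carries the formal negative charge, and a double bond joins N7 to C6. What sits on C6? One hydrogen and a cyclopropyl group. The other molecule is the alkyne, with a triple bond between C4 and C2: C4 carries a methyl group, and C2 carries bromine. On the right you have one neutral molecule with a ring of five atoms: N7, O3, C2, C4 and C6. Where do the groups stand in that ring? Bromine is on C2, which is bonded to O3, and the methyl group is on C4, which is bonded to C6. C6 is a stereocentre, drawn as a single configuration.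

One set of geometries, optimised at B3LYP-D3(BJ)/def2-SVP, serves both levels; all energies are electronic energies in the gas phase; each reaction energy is taken between the separate, relaxed molecules of the two sides. This step's reaction energy reads -41.8 kcal/mol at B3LYP/def2-SVP and -50.3 kcal/mol at B3LYP-D3(BJ)/def2-SVP; that is a shift of -8.5 kcal/mol. In this class, with 416 steps counted, the median shift is -6.9 kcal/mol, with eight of ten between -8.7 kcal/mol and -5.4 kcal/mol; this step is among those counted and lies inside that span. For a further step of this class, take 6.9 kcal/mol off the value at B3LYP/def2-SVP, and the result estimates its reaction energy at B3LYP-D3(BJ)/def2-SVP, usually to within 1.8 kcal/mol (how far the span above reaches from its median); the margin tells how well the one level can stand in for the other in this class, not how accurate either is. On this step: -41.8 kcal/mol less 6.9 kcal/mol gives -48.7 kcal/mol; at B3LYP-D3(BJ)/def2-SVP the calculation gives -50.3 kcal/mol; the difference, 1.6 kcal/mol, is inside the margin.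

How often such an estimate holds was counted on some computed cases of the class; for further cases it may hold less often.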